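Take the drawing as it stands: `CC/[CH:6]=[N+:7](/C)[CH2-:2].C[C:3](C)=[CH2:1]>>CC[C@H:6]1[N:7](C)[CH2:2][CH2:1][C:3]1(C)C`. Read the left side atom by atom. C6 carries an ethyl group and one hydrogen, and it is double-bonded to N7, which bears the positive charge and a methyl group. C2 is a methylene carbon on that same nitrogen, and it bears the negative charge. What about the alkene? C1 is a methylene end, and its neighbour C3 carries two methyl groups.

Now the right side: what has changed there? C6-C3 forms and C2-C1 forms, so two new bonds join the partners. C6-N7 drops to a single bond, and C3-C1 drops to a single bond. Count the ring atoms: C6, N7, C2, C1 and C3, a ring of five. C3 still bears both methyl groups, C6 keeps its ethyl group, N7 keeps its methyl group, and the drawn charges are gone.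

The step drawn here, read from left to right, is a 1,3-dipolar cycloaddition of an azomethine ylide to an alkene.

What stays open? How high is the saddle point of this step? From which starting point is that height counted? And how far does the number move when the level changes?

For everything that comes next, energies are given in electronic energy at ωB97M-V/def2-TZVP//B3LYP-D3(BJ)/def2-SVP in the gas phase and a barrier is counted from the separated molecules, unless something else is named. How high, then? The calculation gives a barrier of 6.4 kcal/mol at ωB97M-V/def2-TZVP//B3LYP-D3(BJ)/def2-SVP in the gas phase, in electronic energy, above the separated molecules.

The two partners also form a complex, and that minimum is a starting point of its own. The same saddle point then carries a barrier of 9.4 kcal/mol at ωB97M-V/def2-TZVP//B3LYP-D3(BJ)/def2-SVP in the gas phase, in electronic energy, above the complex of the two partners. Which number is the barrier? Each one is, for its own zero.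

How far apart do the two zeros lie at the level of the geometries? Counted from the complex of the two partners the barrier in electronic energy at B3LYP-D3(BJ)/def2-SVP in the gas phase is 4.7 kcal/mol higher than counted from the separated molecules. One caution: in a basis of this size each partner borrows the other's basis functions once the two are close, which lowers the complex and the transition state by a few kcal/mol against the separated molecules (basis-set superposition).

Now hold the zero at the separated molecules and vary the level. What happens to the number? Keeping the structures of the saddle point and of the minima on both sides as B3LYP-D3(BJ)/def2-SVP gave them, the barrier in electronic energy above the separated molecules in the gas phase is 2.2 kcal/mol at B3LYP-D3(BJ)/def2-SVP, 6.4 kcal/mol at B3LYP-D3(BJ)/def2-TZVP, 4.5 kcal/mol at M06-2X/6-311+G(d,p), 5.0 kcal/mol at PBE0-D3(BJ)/def2-TZVP and 6.4 kcal/mol at ωB97M-V/def2-TZVP.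

You can also measure each level against the one that made the geometries. Set against B3LYP-D3(BJ)/def2-SVP, B3LYP-D3(BJ)/def2-TZVP//B3LYP-D3(BJ)/def2-SVP raises the barrier, counted from the separated molecules, by 4.2 kcal/mol; both barriers are in electronic energy in the gas phase. Next in line, set against B3LYP-D3(BJ)/def2-SVP, M06-2X/6-311+G(d,p)//B3LYP-D3(BJ)/def2-SVP raises the barrier, counted from the separated molecules, by 2.3 kcal/mol; both barriers are in electronic energy in the gas phase. And for the third comparison, set against B3LYP-D3(BJ)/def2-SVP, PBE0-D3(BJ)/def2-TZVP//B3LYP-D3(BJ)/def2-SVP raises the barrier, counted from the separated molecules, by 2.8 kcal/mol; both barriers are in electronic energy in the gas phase.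

Where does the step lead once the ring is closed? The step ends with a reaction energy of -64.7 kcal/mol at ωB97M-V/def2-TZVP//B3LYP-D3(BJ)/def2-SVP in the gas phase, in electronic energy, between the minima at the two ends of the path. The calculation also reports a reaction energy of -58.1 kcal/mol at B3LYP-D3(BJ)/def2-SVP in the gas phase, in electronic energy, between the minima at the two ends of the path.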